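`FC(F)(F)c1ccc([C@H:1]([F:7])[CH2:8][SiH3:2])cc1`

Look at Si2-F7, Si2-C8 and C1-F7 in `FC(F)(F)c1ccc([C@H:1]([F:7])[CH2:8][SiH3:2])cc1>>[F:7][SiH3:2].FC(F)(F)c1ccc([CH:1]=[CH2:8])cc1`: which of these bonds have to be made, and which have to be broken? The step drawn here, read from left to right, is a four-centre beta-elimination of a 2-substituted ethylsilane. Si2-F7 is the new bond, while Si2-C8 and C1-F7 are gone on the product side. What are you starting from? The reactant is a two-carbon chain with a benzene ring at one end. C1 is the carbon bonded to the ring. It also carries F7 and one hydrogen, and it is a stereocentre as drawn. C8 is a methylene carbon bonded to C1 and to Si2, and Si2 carries three hydrogens. On the ring, a trifluoromethyl group stands para to C1. And what do you have on the right? You have two separate molecules. One is fluorosilane, where F7 now sits on Si2: F7 passes from C1 to Si2. The other is para-trifluoromethylstyrene, in which C8 is a terminal methylene carbon and C8-C1 rises to a double bond. Only the level of the energy changes: the geometries are those of B3LYP-D3(BJ)/def2-SVP; each reaction energy is taken between the separate, relaxed molecules of the two sides; the energies are electronic, in the gas phase. For this step the calculation gives a reaction energy of -15.2 kcal/mol at B3LYP/def2-SVP and of -9.8 kcal/mol at B3LYP-D3(BJ)/def2-SVP: the reaction energy shifts by +5.4 kcal/mol. Within the class, over 158 counted steps, the median shift is +5.8 kcal/mol, with eight of ten between +4.3 kcal/mol and +7.7 kcal/mol; among those counted, this step lies inside that span. As to a further step of the class, the class's rule gives its reaction energy at B3LYP-D3(BJ)/def2-SVP as the one at B3LYP/def2-SVP plus 5.8 kcal/mol, usually to within 1.9 kcal/mol, as far as that span reaches from the median; the margin tells how well the one level can stand in for the other in this class, not how accurate either is. This step by the rule: -15.2 kcal/mol plus 5.8 kcal/mol comes to -9.4 kcal/mol, against -9.8 kcal/mol at B3LYP-D3(BJ)/def2-SVP, 0.4 kcal/mol away, inside the margin.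

How often such an estimate holds was counted on some computed cases of the class; for further cases it may hold less often.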